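`COC(=O)c1ccc(-c2ccc[c:8]([N+:6]#[C-:3])c2)cc1`

Start with the groups on the reacting atoms. C8 is a carbon of a benzene ring, and it carries the isocyano group: N6 is bonded to C8, and C3 is the end carbon, triple-bonded to N6. As drawn, N6 has a formal positive charge and C3 a formal negative one. The ring holding C8 is linked to a second benzene ring at the position meta to C8, and that second ring bears a methyl ester group para to the link. The whole step is `COC(=O)c1ccc(-c2ccc[c:8]([N+:6]#[C-:3])c2)cc1>>COC(=O)c1ccc(-c2ccc[c:8]([C:3]#[N:6])c2)cc1`.

As drawn, from left to right, this step is a rearrangement of an isocyanide to a nitrile.

Which bonds change? C8-N6 breaks and C8-C3 forms in the same step, and the ester group and the link between the rings are drawn unchanged on both sides.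

The saddle point and the minima on both sides were optimised at B3LYP-D3(BJ)/def2-SVP. The other two levels here, B3LYP/def2-SVP and ωB97X-D/def2-SVP, are single points on those geometries.

How high is the barrier at the geometry's own level? Energies are given in electronic energy at B3LYP-D3(BJ)/def2-SVP in the gas phase, unless something else is named, and a barrier is counted from the reactant at its lowest located minimum. The calculation finds a barrier of 42.2 kcal/mol in electronic energy above the reactant at its lowest located minimum at B3LYP-D3(BJ)/def2-SVP in the gas phase.

What do the single points give for this saddle point? The first of the two comes to a barrier of 42.0 kcal/mol in electronic energy above the reactant at its lowest located minimum at B3LYP/def2-SVP//B3LYP-D3(BJ)/def2-SVP in the gas phase. The second yields a barrier of 42.2 kcal/mol in electronic energy above the reactant at its lowest located minimum at ωB97X-D/def2-SVP//B3LYP-D3(BJ)/def2-SVP in the gas phase.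

What separates the two sides of the step? For the geometry's own level, the answer is a reaction energy of -19.2 kcal/mol in electronic energy between the separate, relaxed molecules of the two sides at B3LYP-D3(BJ)/def2-SVP in the gas phase. The first single point gives a reaction energy of -19.4 kcal/mol in electronic energy between the separate, relaxed molecules of the two sides at B3LYP/def2-SVP//B3LYP-D3(BJ)/def2-SVP in the gas phase. The second gives a reaction energy of -18.7 kcal/mol in electronic energy between the separate, relaxed molecules of the two sides at ωB97X-D/def2-SVP//B3LYP-D3(BJ)/def2-SVP in the gas phase.

What does the dispersion term do to the barrier? At B3LYP-D3(BJ)/def2-SVP, in electronic energy, the D3(BJ) dispersion term moves the barrier, counted from the reactant at its lowest located minimum, by 0.3 kcal/mol, which counts as about the same.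

And what does the remaining change of level do to it? In electronic energy in the gas phase, the change from B3LYP-D3(BJ)/def2-SVP to ωB97X-D/def2-SVP//B3LYP-D3(BJ)/def2-SVP moves the barrier, counted from the reactant at its lowest located minimum, by 0.0 kcal/mol, which counts as about the same.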